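Notes on this step: `[H]/N=[CH:5]\[CH:6](C)/[C:9](O)=[CH:8]/N>>[H]/N=[CH:5]\[CH:8](N)/[C:9](O)=[CH:6]\C`.

The forecaster reasoned that a carbon substituent was shifting across a three-carbon allylic frame. In the reactant, the imine carbon C5 is bonded to C6, which carries the methyl group. C6 is joined to C9, which carries the hydroxyl group, and C9 is double-bonded to C8, which carries the amino group. In the product, C5 is bonded to C8 and the double bond lies between C9 and C6. So C8-C5 forms and C5-C6 breaks, while C9-C6 rises to a double bond and C8-C9 drops to a single bond.

The forecaster thought that such a shift on a plain hydrocarbon would be intrinsically hard, since the migrating carbon had to bridge both termini at once with poor overlap. It reasoned that the hydroxyl on C9 and the amino group on C8 would make the allylic part rich in electrons. It also reasoned that the imine carbon C5 would be electron poor and could accept density during the shift. The transition state should then take on some charge-transfer character. The forecaster concluded that this would bring the barrier down from the plain hydrocarbon case. The two partial bonds should be well stretched and comparable in length. The forming C8-C5 should be a little longer than the breaking C5-C6. The forecaster concluded that the geometry would be central.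

Now the calculation. What follows is electronic energy at ωB97M-V/def2-TZVP on geometries from B3LYP-D3(BJ)/def2-SVP in the gas phase wherever nothing else is named, with each barrier counted from the minimum at the reactant end of the path. The path runs in one stage. The saddle point stands at a barrier of 75.6 kcal/mol in electronic energy above the minimum at the reactant end of the path at ωB97M-V/def2-TZVP//B3LYP-D3(BJ)/def2-SVP in the gas phase. The blind forecast of 36.0 kcal/mol for the barrier in electronic energy above the minimum at the reactant end of the path at ωB97M-V/def2-TZVP//B3LYP-D3(BJ)/def2-SVP in the gas phase came out 39.6 kcal/mol too low. For the two minima, the calculation has a reaction energy of 3.0 kcal/mol in electronic energy between the minima at the two ends of the path at ωB97M-V/def2-TZVP//B3LYP-D3(BJ)/def2-SVP in the gas phase.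

On to the geometry, taking the bond that goes. The optimised reactant has C5-C6 measuring 1.52 Å at the reactant end of the path, and the saddle point has C5-C6 measuring 2.06 Å at the transition state. The forecast of 2.15 Å for C5-C6 came out 0.09 Å too long, which counts as a hit.

Now the bond that is made. The optimised product has C8-C5 measuring 1.52 Å at the product end of the path, and the saddle point has C8-C5 measuring 2.14 Å at the transition state. For this bond, the forecast of 2.20 Å for C8-C5 came out 0.06 Å too long, which counts as a hit. Side by side, C5-C6 at the transition state, 2.06 Å, is shorter than C8-C5, 2.14 Å.

How far have the bonds come at the saddle point? By bond order is meant the Wiberg bond order in the IAO basis, by charge the IAO charge, at B3LYP-D3(BJ)/def2-SVP. The two partial bonds show a C8-C5 bond order of 0.34 at the transition state and a C5-C6 bond order of 0.40. Around C9, the optimised structure has a C9-C6 bond order of 1.17 and a C8-C9 bond order of 1.23. In terms of progress, C8-C5 has made 35% of its change in bond order, and C5-C6 has made 61% of its change in bond order. At the transition state, C8-C5 is less advanced than C5-C6. On average the two forming and breaking bonds stand at 48% of their change in bond order at the transition state, and the structure has a synchronicity of 0.74 at the transition state. The blind forecast that the transition state would be central holds: this is a central transition state.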